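The drawn structures show `C(NC(=O)Cn1[c:7]([CH2:9]O)cnn1)c1ccccc1.c12c(C(=O)[N:3]([O:4])C1=O)cccc2>>n1(CC(=O)NCc2ccccc2)nnc[c:7]1[CH:9]O.O=C1[N:3](C(=O)c2c1cccc2)[OH:4]`.

On the left, the substrate has a five-membered ring of three nitrogens and two carbons. One ring carbon, C7, carries C9, a methylene bearing a hydroxyl group and H9. The ring nitrogen next to C7 carries a side chain with an amide and a benzene ring. The phthalimide oxyl has its radical oxygen O4 on N3, the nitrogen of a five-membered imide ring fused to a benzene ring. On the right, the former H9 is bonded to O4, and C9 is a carbon radical bearing the hydroxyl group. The C9-H9 bond breaks and the H9-O4 bond forms.

This is a hydrogen atom transfer to the phthalimide N-oxyl radical.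

What might one conclude from the structures alone? The forecaster was shown the structures, the bonds that change, the method and what was asked, and no number. The forecaster reasoned that the hydroxyl oxygen and the triazole ring would both stabilise the carbon radical formed at C9. It judged the bond being cut to be somewhat weaker than the oxygen-hydrogen bond gained.

The forecaster thought the ring nitrogens would pull density away from C9. It reasoned that this would reduce the favourable polar effect at the transition state and make the barrier somewhat higher than for an electron-rich benzylic alcohol. It expected the attraction between the two partners to be partly lost at the transition state, adding slightly to the barrier.

For the geometry, the forecaster expected a roughly central transition state, with both bonds stretched by similar amounts from their normal lengths. The forecaster assumed oxygen-hydrogen bonds to be intrinsically shorter, so it expected the forming bond to be the shorter of the two.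

How high does the barrier lie? The measure is gas-phase electronic energy, from the complex of both partners. Behind both geometries and energies stands OrbMol v2, which is a neural network potential. The potential imitates ωB97M-V/def2-TZVPD. Every electronic energy carries a correction from a small network taught on related steps at the potential's target DFT level. For this step the calculation shows a barrier of 23.2 kcal/mol. The blind guess of 13.0 kcal/mol for the barrier turned out 10.2 kcal/mol too low. Only one starting conformer and arrangement of the partners was followed.

What of the bonds beside the reacting atoms? The link between the ring and the radical carbon shows a C7-C9 distance of 1.49 Å at the reactant end of the path, C7-C9 at 1.46 Å at the saddle point and C7-C9 at 1.40 Å in the path's last minimum. In the phthalimide oxyl, the computed structures show N3-O4 measuring 1.25 Å at the path's reactant end, N3-O4 at 1.32 Å at the saddle and N3-O4 at 1.36 Å at the product end.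

How far have the two reacting bonds stretched at the transition state? The reactant has C9-H9 of length 1.09 Å at the path's reactant end, and the saddle point has C9-H9 at 1.30 Å at the saddle point. The forecast of 1.28 Å for C9-H9 was 0.02 Å too short.

And the bond on the oxygen side? The product has H9-O4 at 0.98 Å in the path's last minimum, and the saddle point has H9-O4 at 1.26 Å in the transition structure. The forecast of 1.22 Å for H9-O4 lay 0.04 Å too short. Electronic energies hold no zero-point energy, while a hydrogen moves in this step. A hydrogen bond that is not drawn joins a hydroxyl hydrogen that stays on its atom to a carbonyl oxygen (two bonds from N3) at all three points. Not drawn is a hydrogen bond at the end, from the former H9 to a carbonyl oxygen (four bonds from C7).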